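`COc1cc[n:5]cc1.[CH2:1]1[O:9][O:6]1`

The reaction as drawn puts a methoxy group on the ring carbon opposite the ring nitrogen N5, and two hydrogens on C1: `COc1cc[n:5]cc1.[CH2:1]1[O:9][O:6]1>>COc1cc[n+:5]([O-:9])cc1.[CH2:1]=[O:6]`. As drawn, from left to right, this step is an oxidation of a pyridine at nitrogen to its N-oxide by a dioxirane.

On the left, the pyridine is `COc1cc[n:5]cc1`. N5 has a ring carbon on each side, each with one hydrogen, and N5 itself carries neither a hydrogen nor a charge. The dioxirane `[CH2:1]1[O:9][O:6]1` is a three-membered ring of one carbon and two oxygens. In it, C1 is bonded to both O6 and O9, and O6 is bonded to O9.

Each side holds two molecules. On the right, the N-oxide is `COc1cc[n+:5]([O-:9])cc1`, with a formal plus charge on N5 and a formal minus charge on O9. O9 has N5 as its one neighbour, and N5 now has three neighbours: O9 and the two ring carbons. The second product is formaldehyde, `[CH2:1]=[O:6]`, made up of C1, O6 and two hydrogens.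

N5-O9 is the new bond. O9-O6 breaks and O9-C1 breaks, and O9 passes from its two ring neighbours to N5. The ring of the dioxirane is gone on the right. O6-C1 rises to a double bond.

Each reaction energy is taken between the separate, relaxed molecules of the two sides; electronic energies in the gas phase are used throughout; one set of geometries, optimised at B3LYP-D3(BJ)/def2-SVP, serves both levels. For this step the calculation gives a reaction energy of -30.8 kcal/mol at B3LYP/def2-SVP and of -31.5 kcal/mol at B3LYP-D3(BJ)/def2-SVP: the reaction energy shifts by -0.7 kcal/mol. Among the 36 steps counted for this class, the median shift is -0.7 kcal/mol and eight of ten fall between -1.3 kcal/mol and -0.3 kcal/mol; among those counted, this step lies inside that span. As to a further step of the class, take 0.7 kcal/mol off its reaction energy at B3LYP/def2-SVP to estimate the one at B3LYP-D3(BJ)/def2-SVP, usually to within 0.6 kcal/mol, as far as that span reaches from the median; the margin is on the shift between the two levels alone, not on how accurate either level is; 0.6 kcal/mol of margin on a median of 0.7 kcal/mol is more than half: what carries to a further step is the direction of the shift more than its size. On this step -30.8 kcal/mol less 0.7 kcal/mol gives -31.5 kcal/mol, which is the value computed at B3LYP-D3(BJ)/def2-SVP to the tenth; taken over unchanged, the value at B3LYP/def2-SVP would lie 0.7 kcal/mol from the one at B3LYP-D3(BJ)/def2-SVP.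

How often such an estimate holds was counted on some computed cases of the class; for further cases it may hold less often.

With the geometries unchanged, a better level, ωB97M-V/def2-TZVP, gives this step a reaction energy of -24.5 kcal/mol.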